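Study notes on one step, groups read off the drawing: `C1C[N+:5]([O-:8])=[CH:1]C1.C[C:4](C)=[CH:2]OC(F)(F)F>>C[C:4]1(C)[C@H:1]2CCC[N:5]2[O:8][C@H:2]1OC(F)(F)F`. On the left, C1 is a ring carbon with one hydrogen, bonded to a ring methylene and double-bonded to N5. N5 carries a formal plus charge, a second ring methylene and O8, which carries a formal minus charge. On the alkene, C4 bears two methyl groups, and C2 bears one hydrogen and the trifluoromethoxy group. Two bonds form, C1-C4 and O8-C2. C1-N5 drops to a single bond, and C4-C2 drops to a single bond as well. The product holds a new ring of five atoms: C1, C4, C2, O8 and N5.

As drawn, from left to right, this step is a 1,3-dipolar cycloaddition of a nitrone to an alkene.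

The saddle point and the minima on both sides were optimised at B3LYP-D3(BJ)/def2-SVP in the gas phase, and every other level here is a single point on those geometries. At the saddle point the reacting atoms form a ring of five atoms, and the shape is endo, with trifluoromethoxy as the reference group.

How high is the barrier, what is the reaction energy, and how far does each number differ from level to level? Unless something else is named, barriers are counted from the separated molecules and given in electronic energy, in the gas phase, at B3LYP-D3(BJ)/def2-SVP. For the climb, the calculation has a 10.1 kcal/mol barrier in electronic energy above the separated molecules at B3LYP-D3(BJ)/def2-SVP in the gas phase. The step as a whole comes with a -33.3 kcal/mol reaction energy in electronic energy between the separate, relaxed molecules of the two sides at B3LYP-D3(BJ)/def2-SVP in the gas phase.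

Start with another basis set under the same functional. What does B3LYP-D3(BJ)/6-31G(d) make of this saddle point? On the same geometries, the result is a 10.3 kcal/mol barrier in electronic energy above the separated molecules at B3LYP-D3(BJ)/6-31G(d)//B3LYP-D3(BJ)/def2-SVP in the gas phase. Going from B3LYP-D3(BJ)/def2-SVP to B3LYP-D3(BJ)/6-31G(d)//B3LYP-D3(BJ)/def2-SVP, in electronic energy in the gas phase, moves the barrier, counted from the separated molecules, by 0.2 kcal/mol: the two values count as about the same. The two sides of the step stand apart by a -34.8 kcal/mol reaction energy in electronic energy between the separate, relaxed molecules of the two sides at B3LYP-D3(BJ)/6-31G(d)//B3LYP-D3(BJ)/def2-SVP in the gas phase.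

Now the other two levels on that basis set. For B3LYP/6-31G(d), the saddle point sits at a 21.0 kcal/mol barrier in electronic energy above the separated molecules at B3LYP/6-31G(d)//B3LYP-D3(BJ)/def2-SVP in the gas phase. Going from B3LYP-D3(BJ)/def2-SVP to B3LYP/6-31G(d)//B3LYP-D3(BJ)/def2-SVP, in electronic energy in the gas phase, raises the barrier, counted from the separated molecules, by 10.9 kcal/mol. The step itself comes out with a -24.4 kcal/mol reaction energy in electronic energy between the separate, relaxed molecules of the two sides at B3LYP/6-31G(d)//B3LYP-D3(BJ)/def2-SVP in the gas phase.

And M06-2X/6-31G(d)? Its single points yield an 11.5 kcal/mol barrier in electronic energy above the separated molecules at M06-2X/6-31G(d)//B3LYP-D3(BJ)/def2-SVP in the gas phase. Going from B3LYP-D3(BJ)/def2-SVP to M06-2X/6-31G(d)//B3LYP-D3(BJ)/def2-SVP, in electronic energy in the gas phase, raises the barrier, counted from the separated molecules, by 1.4 kcal/mol. Across the step the calculation has a -44.2 kcal/mol reaction energy in electronic energy between the separate, relaxed molecules of the two sides at M06-2X/6-31G(d)//B3LYP-D3(BJ)/def2-SVP in the gas phase.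

Two levels on other basis sets remain. What comes from ωB97X-D/6-311+G(d,p)? The saddle point stands at a 16.5 kcal/mol barrier in electronic energy above the separated molecules at ωB97X-D/6-311+G(d,p)//B3LYP-D3(BJ)/def2-SVP in the gas phase. Going from B3LYP-D3(BJ)/def2-SVP to ωB97X-D/6-311+G(d,p)//B3LYP-D3(BJ)/def2-SVP, in electronic energy in the gas phase, raises the barrier, counted from the separated molecules, by 6.4 kcal/mol. For the whole step there is a -35.0 kcal/mol reaction energy in electronic energy between the separate, relaxed molecules of the two sides at ωB97X-D/6-311+G(d,p)//B3LYP-D3(BJ)/def2-SVP in the gas phase.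

Finally, ωB97M-V/def2-TZVP. Here the climb is a 16.4 kcal/mol barrier in electronic energy above the separated molecules at ωB97M-V/def2-TZVP//B3LYP-D3(BJ)/def2-SVP in the gas phase. The step carries a -37.9 kcal/mol reaction energy in electronic energy between the separate, relaxed molecules of the two sides at ωB97M-V/def2-TZVP//B3LYP-D3(BJ)/def2-SVP in the gas phase. Going from B3LYP-D3(BJ)/def2-SVP to ωB97M-V/def2-TZVP//B3LYP-D3(BJ)/def2-SVP, in electronic energy in the gas phase, raises the barrier, counted from the separated molecules, by 6.3 kcal/mol.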